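Let us begin with what stands on the board: `COC[N:7]=[N+:6]=[N-:9]` and `CC(=O)c1ccc([C:3]#[CH:8])cc1`. In the azide, N7 carries the methoxymethyl group, N6 sits in the middle of the chain, and N9 is the terminal nitrogen with no group on it. The oxygen of the methoxymethyl group is one carbon away from N7. In the alkyne, C3 carries the benzene ring, with the acetyl group para to C3, and C8 carries a hydrogen.

The two ends of the azide chain have to bond to the two alkyne carbons, and that closes a ring of five atoms. N6 stays bonded to both N7 and N9 in either product, and C3 stays bonded to C8. The open matter is the pairing of the ends, and there are two ways to pair them.

One pairing runs `COC[N:7]=[N+:6]=[N-:9].CC(=O)c1ccc([C:3]#[CH:8])cc1>>COC[n:7]1[n:6][n:9][c:3](-c2ccc(C(C)=O)cc2)[cH:8]1`. In it N7-C8 forms and N9-C3 forms, and the substituted carbon lands on the terminal nitrogen. In this product N7 and C3 are joined through C8, so the two substituted ring atoms are not neighbours.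

The other pairing runs `COC[N:7]=[N+:6]=[N-:9].CC(=O)c1ccc([C:3]#[CH:8])cc1>>COC[n:7]1[n:6][n:9][cH:8][c:3]1-c1ccc(C(C)=O)cc1`. Here N7-C3 forms and N9-C8 forms, and the substituted carbon lands on the substituted nitrogen. In this product N7 and C3 are bonded directly, so the two substituted ring atoms are neighbours.

That is the fork, and we can write our questions beside it. How far have the new bonds come at each transition state? Are the two new bonds of a path equally far along? How high is each barrier, and which path is favoured? Do the two products differ in energy?

For progress along a bond we use one scale: bond orders are Wiberg bond orders in the IAO basis, at B3LYP-D3(BJ)/def2-SVP. Take the pairing of C3 with N9: N7-C8 stands at 24% of its change in bond order at the transition state of the substituted carbon at terminal nitrogen path, and N9-C3 stands at 20% of its change in bond order. Do we call those two bonds equally far along? N7-C8 and N9-C3 are about equally far along at the transition state of the substituted carbon at terminal nitrogen path.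

Now the other pairing, where C3 meets N7: N7-C3 stands at 20% of its change in bond order at the transition state of the substituted carbon at substituted nitrogen path, and N9-C8 stands at 25% of its change in bond order. Where do these saddle points stand along their paths? The transition state is early in both paths. Set side by side, the two paths are about the same in the mean share of their change in bond order that the two forming bonds have made and the synchronicity, all at the transition state.

Now we turn to the energies: here the level is ωB97M-V/def2-TZVP//B3LYP-D3(BJ)/def2-SVP in the gas phase, energies are told in electronic energy and a barrier is measured from the separated molecules, save where something else is named. Both paths start from the same two molecules on the board. How high is each climb? From the substituted carbon at terminal nitrogen path to the substituted carbon at substituted nitrogen path the barrier in electronic energy above the separated molecules at ωB97M-V/def2-TZVP//B3LYP-D3(BJ)/def2-SVP in the gas phase goes down by 2.3 kcal/mol, from 19.9 kcal/mol to 17.6 kcal/mol. The substituted carbon at substituted nitrogen path is favoured over the substituted carbon at terminal nitrogen path, of the paths computed.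

What about the two products, with their different placing of the substituted ring atoms? The reaction energy in electronic energy between the separate, relaxed molecules of the two sides at ωB97M-V/def2-TZVP//B3LYP-D3(BJ)/def2-SVP in the gas phase on the substituted carbon at terminal nitrogen path, -75.6 kcal/mol, and that on the substituted carbon at substituted nitrogen path, -74.7 kcal/mol, are about the same.

And the two barriers at the level of the geometries? The barrier in electronic energy above the separated molecules at B3LYP-D3(BJ)/def2-SVP in the gas phase on the substituted carbon at substituted nitrogen path, 11.8 kcal/mol, is lower than that on the substituted carbon at terminal nitrogen path, 14.3 kcal/mol.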